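One bond has to form and one has to break in `C[O:7][C:3][CH2:2]C1CCCC1>>C[O:7]/[CH:3]=[CH:2]/C1CCCC1`: H2-C3 forms and H2-C2 breaks. As drawn, from left to right, this step is a 1,2-shift of hydrogen in a singlet carbene. What sits on the two carbons? C3 carries the methoxy oxygen O7 and, as drawn, no hydrogen at all; C2 carries H2, another hydrogen and a cyclopentyl group. Across the step C2-C3 rises to a double bond. The drawings stop there, and everything else has to be asked for.

Where does H2 start? The reactant has H2-C2 at 1.11 Å at the reactant end of the path. Is there a saddle point for this shift at all? The calculation locates one with a single imaginary frequency of 1361i cm-1. How far does H2 stand from each carbon there? The optimised structure has lengths of 1.31 Å for H2-C3 and 1.34 Å for H2-C2 at the transition state, and the path ends with H2-C3 at 1.09 Å at the product end of the path.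

Distances leave open how much of each bond exists at the saddle point. By bond order is meant the Wiberg bond order in the IAO basis, by charge the IAO charge, at B3LYP-D3(BJ)/def2-SVP. The transition state has a bond order of 0.47 for H2-C3 at the transition state and a bond order of 0.44 for H2-C2. How much of the road does each value represent? H2-C3 has covered 49% of the way to its product bond order, and H2-C2 has covered 52% of the way to its product bond order. What of the neighbouring bonds? The same structure has a bond order of 1.44 for C2-C3 and a bond order of 1.19 for O7-C3. Where does all this place the saddle point between the two ends? The transition state is central, and along the path the bonds change in one stage.

Which carbon takes up charge as H2 moves across? The calculation starts from C3 with a charge of -0.01 e at the reactant end of the path and C2 with a charge of -0.27 e. The saddle point has C3 with a charge of -0.11 e at the transition state and C2 with a charge of -0.17 e.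

None of this yet puts a price on the passage, and an energy needs its terms stated. Unless something else is named, an energy here is an electronic energy at ωB97M-V/def2-TZVP on geometries from B3LYP-D3(BJ)/def2-SVP in the gas phase and a barrier is counted from the minimum at the reactant end of the path. How high is the pass? The calculation gives a 21.0 kcal/mol barrier above the minimum at the reactant end of the path, in electronic energy at ωB97M-V/def2-TZVP//B3LYP-D3(BJ)/def2-SVP in the gas phase. And where does the step end? The path closes with a -47.2 kcal/mol reaction energy between the minima at the two ends of the path, in electronic energy at ωB97M-V/def2-TZVP//B3LYP-D3(BJ)/def2-SVP in the gas phase.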